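Take the groups at the reacting atoms straight from the drawing: `C[C:8]#[N+:6][N-:2][C:7](c1cccc(Cl)c1)=[CH2:1]>>C[C:8]1=[N:6][N:2]=[C:7](c2cccc(Cl)c2)[CH2:1]1`. The step drawn here, read from left to right, is a 1,5-electrocyclisation of an N-vinyl nitrile imine.

What do you have on the left? An open chain of five atoms, charged at its centre, with a substituent near each end. C8 carries a methyl group and is triple-bonded to N6. N6 bears the formal positive charge and N2, its neighbour, the formal negative charge; N2 has no hydrogen. C7 carries a phenyl ring with a chlorine meta to the point of attachment, and C7 is double-bonded to C1, a methylene end.

And on the right? You see a five-membered ring with no formal charges, built from those same five atoms. Which bond is new? C8-C1 forms, and that one bond closes the ring. Is any bond gone? None is. What you read instead are new bond orders: N2-C7 rises to a double bond, C7-C1 drops to a single bond, and C8-N6, triple on the left, is double on the right. C1 stands in the ring as a methylene group, bonded to both C7 and C8.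

Each reaction energy is taken between the reactant and the product, each at its lowest located minimum; the geometries come from B3LYP-D3(BJ)/def2-SVP and stay the same at both levels; the comparison is of electronic energies in the gas phase. At B3LYP/def2-SVP this step's reaction energy is -40.0 kcal/mol; at B3LYP-D3(BJ)/def2-SVP it is -41.1 kcal/mol, a shift of -1.1 kcal/mol. In this class, with 133 steps counted, the median shift is -1.5 kcal/mol and eight of ten fall between -2.1 kcal/mol and -0.7 kcal/mol; this step is among those counted and lies inside that span. With a further step of this class in hand, the reaction energy at B3LYP-D3(BJ)/def2-SVP is estimated as the one at B3LYP/def2-SVP less 1.5 kcal/mol; the margin is 0.8 kcal/mol (how far the span above reaches from its median); the margin tells how well the one level can stand in for the other in this class, not how accurate either is. Applied to this step, the rule turns -40.0 kcal/mol into -41.5 kcal/mol (less 1.5 kcal/mol); at B3LYP-D3(BJ)/def2-SVP the calculation gives -41.1 kcal/mol; 0.4 kcal/mol apart, inside the margin. With the geometries unchanged, a better level, ωB97M-V/def2-TZVP, gives this step a reaction energy of -51.3 kcal/mol.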